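`CC(=O)O/[CH:7]=[CH:2]/[CH:3]=[CH2:4].c1ccc([CH:1]=[S:9])cc1`

The ring in which the bonds change has six atoms at the saddle point: C4, C3, C2, C7, S9 and C1, all labelled in the reaction as drawn, `CC(=O)O/[CH:7]=[CH:2]/[CH:3]=[CH2:4].c1ccc([CH:1]=[S:9])cc1>>CC(=O)O[C@@H:7]1[CH:2]=[CH:3][CH2:4][C@H:1](c2ccccc2)[S:9]1`. The step drawn here, read from left to right, is a hetero-Diels-Alder reaction of a diene with a thiocarbonyl compound.

I read the left side the way I read any scheme. There is a chain of four carbons, C7 to C4, with double bonds at C2-C7 and C4-C3. C7 carries the oxygen of the ester group, and C4 is a methylene end. The partner is `[S:9]=[CH:1]c1ccccc1`, whose C1 carries a phenyl group and a double bond to S9. On the right stands a six-membered ring with sulfur in it, where C7 keeps the ester oxygen and C1 keeps the phenyl group. Two bonds form, C4-C1 and C7-S9. C1-S9 drops to a single bond. C2-C7 drops to a single bond, and so does C4-C3, while C3-C2 rises to a double bond. The saddle point has endo shape, with phenyl as the reference group.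

Anyone planning a route wants the height of the barrier, yet a barrier always belongs to a level of theory. The saddle point and the minima on both sides were optimised at B3LYP-D3(BJ)/def2-SVP, and each other level here is a single point on those structures. How far does the barrier differ at M06-2X/def2-TZVP? How far at ωB97M-V/def2-TZVP? And what becomes of the reaction energy? The level is B3LYP-D3(BJ)/def2-SVP in the gas phase, the energies are given in electronic energy and a barrier is counted from the separated molecules, unless something else is named.

Take the shifts one at a time. With B3LYP-D3(BJ)/def2-SVP as the reference, M06-2X/def2-TZVP//B3LYP-D3(BJ)/def2-SVP gives a barrier, counted from the separated molecules, that is 5.1 kcal/mol higher, in electronic energy in the gas phase. Next on my list, with B3LYP-D3(BJ)/def2-SVP as the reference, ωB97M-V/def2-TZVP//B3LYP-D3(BJ)/def2-SVP gives a barrier, counted from the separated molecules, that is 5.5 kcal/mol higher, in electronic energy in the gas phase.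

What does the barrier itself come to? Keeping the structures of the saddle point and of the minima on both sides as B3LYP-D3(BJ)/def2-SVP gave them, the barrier in electronic energy above the separated molecules in the gas phase is 3.6 kcal/mol at B3LYP-D3(BJ)/def2-SVP, 8.7 kcal/mol at M06-2X/def2-TZVP and 9.1 kcal/mol at ωB97M-V/def2-TZVP.

Now the two ends of the step, with the ring `CC(=O)O[C@@H]1C=CC[C@H](c2ccccc2)S1` set against the two starting molecules. The first figure is a reaction energy of -33.5 kcal/mol in electronic energy between the separate, relaxed molecules of the two sides at B3LYP-D3(BJ)/def2-SVP in the gas phase. Next comes a reaction energy of -34.0 kcal/mol in electronic energy between the separate, relaxed molecules of the two sides at M06-2X/def2-TZVP//B3LYP-D3(BJ)/def2-SVP in the gas phase. The last figure is a reaction energy of -37.5 kcal/mol in electronic energy between the separate, relaxed molecules of the two sides at ωB97M-V/def2-TZVP//B3LYP-D3(BJ)/def2-SVP in the gas phase.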